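`c1ccc([C:4]#[N+:9][S-:7])cc1.Brc1ccc([C:3]#[CH:5])cc1`

On one partner, a phenyl group sits on C4, and the chain runs on from C4 through N9, which bears a formal positive charge, to S7, which bears a formal negative charge. On the other partner, the alkyne carbon C3 carries a bromophenyl group with the bromine para to the alkyne, while the terminal carbon C5 carries hydrogen. The step as drawn is `c1ccc([C:4]#[N+:9][S-:7])cc1.Brc1ccc([C:3]#[CH:5])cc1>>Brc1ccc(-[c:3]2[c:4](-c3ccccc3)[n:9][s:7][cH:5]2)cc1`. Two bonds form, C4-C3 and S7-C5. The product holds a five-membered ring, with the phenyl and bromophenyl groups on neighbouring carbons and the hydrogen on the carbon bound to sulfur. The step drawn here, read from left to right, is a 1,3-dipolar cycloaddition of a nitrile sulfide to an alkyne.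

The saddle point and the minima on both sides were optimised at B3LYP-D3(BJ)/def2-SVP, and each other level enters as a single-point energy on those structures. How high is the barrier at each level, and which way and how far does each value lie from that of the geometry's own level?

What follows is electronic energy at B3LYP-D3(BJ)/def2-SVP in the gas phase, with each barrier counted from the separated molecules, wherever nothing else is named. The optimised saddle point has a 5.0 kcal/mol barrier in electronic energy above the separated molecules at B3LYP-D3(BJ)/def2-SVP in the gas phase. The first of the other levels changes the basis set alone, and its single point gives a 5.1 kcal/mol barrier in electronic energy above the separated molecules at B3LYP-D3(BJ)/6-31G(d)//B3LYP-D3(BJ)/def2-SVP in the gas phase. The second again changes the basis set alone, and here the step has a 7.6 kcal/mol barrier in electronic energy above the separated molecules at B3LYP-D3(BJ)/def2-TZVP//B3LYP-D3(BJ)/def2-SVP in the gas phase. The third differs from the geometry's own level in density functional and in basis set, and the calculation there arrives at a 9.9 kcal/mol barrier in electronic energy above the separated molecules at M06-2X/6-31G(d)//B3LYP-D3(BJ)/def2-SVP in the gas phase.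

What do these levels give for the whole step, from the separated reactants to the separated product? The geometry's own level yields a -77.4 kcal/mol reaction energy in electronic energy between the separate, relaxed molecules of the two sides at B3LYP-D3(BJ)/def2-SVP in the gas phase. The next single point yields a -78.5 kcal/mol reaction energy in electronic energy between the separate, relaxed molecules of the two sides at B3LYP-D3(BJ)/6-31G(d)//B3LYP-D3(BJ)/def2-SVP in the gas phase. The one after it comes to a -74.9 kcal/mol reaction energy in electronic energy between the separate, relaxed molecules of the two sides at B3LYP-D3(BJ)/def2-TZVP//B3LYP-D3(BJ)/def2-SVP in the gas phase. The remaining level gives a -80.3 kcal/mol reaction energy in electronic energy between the separate, relaxed molecules of the two sides at M06-2X/6-31G(d)//B3LYP-D3(BJ)/def2-SVP in the gas phase.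

How large is each shift of the barrier, taken in the same order of levels? For the first basis set, going from B3LYP-D3(BJ)/def2-SVP to B3LYP-D3(BJ)/6-31G(d)//B3LYP-D3(BJ)/def2-SVP, in electronic energy in the gas phase, moves the barrier, counted from the separated molecules, by 0.1 kcal/mol: the two values count as about the same. For the second, going from B3LYP-D3(BJ)/def2-SVP to B3LYP-D3(BJ)/def2-TZVP//B3LYP-D3(BJ)/def2-SVP, in electronic energy in the gas phase, raises the barrier, counted from the separated molecules, by 2.6 kcal/mol. Finally, going from B3LYP-D3(BJ)/def2-SVP to M06-2X/6-31G(d)//B3LYP-D3(BJ)/def2-SVP, in electronic energy in the gas phase, raises the barrier, counted from the separated molecules, by 4.9 kcal/mol. Outside that comparison, ωB97M-V/def2-TZVP, which benchmarks usually find more accurate, gives this step a reaction energy of -85.1 kcal/mol on the same geometries.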